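What stands on the atoms that react in `O=[N+]([O-])c1cccc([N:2]=[N+:5]=[N-:1])c1.COC(=O)[C:8]#[N:4]>>COC(=O)[c:8]1[n:2](-c2cccc([N+](=O)[O-])c2)[n:5][n:1][n:4]1`?

The step drawn here, read from left to right, is a 1,3-dipolar cycloaddition of an organic azide to a cyano group.

On the azide, N2 carries a phenyl ring, and that ring bears a nitro group meta to the azide. N2 is joined to the central nitrogen N5, which has the formal positive charge. N5 is joined to the terminal nitrogen N1, which has the formal negative charge and carries no substituent. In the other molecule, C8 of the cyano group carries the carbonyl carbon of a methyl ester group, and N4 at the far end carries no substituent.

Which atoms meet which? Two bonds form. N2-C8 joins the aryl-bearing nitrogen of the azide to the ester-bearing carbon of the cyano group. N1-N4 joins the two unsubstituted end nitrogens.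

What becomes of the cyano group's own bond? C8-N4 is drawn as a triple bond in the reactant and as a ring bond in the product, where it is double.

What is new in the product? A ring of five atoms, four nitrogens and one carbon, now holds C8, N2, N5, N1 and N4, and the formal charges on N5 and N1 are gone. N2 now bears the aryl ring, N5 and C8; C8 bears the ester group, N2 and N4.

Harmonic frequencies, geometries and energies all come from B3LYP-D3(BJ)/def2-SVP, gas phase; both barriers are heights above the separated molecules; throughout this class two molecules meet at the saddle point. Vibrations keep half a quantum each even at absolute zero: the zero-point energy; its change on the way to the saddle point goes into the barrier. A barrier of 17.1 kcal/mol with zero-point energy stands beside this step's electronic barrier of 16.3 kcal/mol: the correction is +0.8 kcal/mol. A median correction of +0.9 kcal/mol comes from 31 counted steps of the class; the range +0.7 kcal/mol to +1.1 kcal/mol covers four of five; the step told here lies inside that range. Add 0.9 kcal/mol to a further step's electronic barrier to estimate its barrier with zero-point energy; of the class's counted steps at least four in five lay within the margin, 0.2 kcal/mol. For this step the sum is 17.2 kcal/mol, the computed barrier 17.1 kcal/mol: a gap of 0.1 kcal/mol, inside the margin.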